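In the drawn reaction, `O=c1o[cH:4][c:8](C(F)(F)F)[cH:5][cH:1]1.O=[N+]([O-])c1ccc([C:7]#[CH:2])cc1>>O=C1O[C@H:4]2[C:8](C(F)(F)F)=[CH:5][C@@H:1]1[CH:2]=[C:7]2c1ccc([N+](=O)[O-])cc1`, the ring oxygen sits on C4, the ring carbonyl carbon stands next to C1, and C8, which is bonded to both C4 and C5, carries the trifluoromethyl group. On the other molecule C7 carries the nitrophenyl group and C2 carries a hydrogen.

As drawn, from left to right, this step is a Diels-Alder reaction of a 2-pyrone with an alkyne.

Partner A is `O=c1[cH:1][cH:5][c:8](C(F)(F)F)[cH:4]o1`, which bears C1, C4, C5 and C8, and partner B is `[CH:2]#[C:7]c1ccc([N+](=O)[O-])cc1`, which bears C2 and C7.

Two new bonds form, C1-C2 and C4-C7. C5-C8 rises to a double bond, C1-C5 and C8-C4 drop to single bonds, and C2-C7 drops to a double bond. In the product the carbonyl carbon and the ring oxygen remain as a bridge between C1 and C4.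

The forecaster reasoned that the carbonyl and the trifluoromethyl group would draw electrons from the ring and that the nitrophenyl group would do the same to the triple bond. Two partners of that kind should match poorly. Bending the linear alkyne and bringing two molecules together should add to the cost. The forecaster pictured the groups on C7 and C8 as standing in the way on the C4-C7 side. It expected the terminal carbon C2 to reach C1 unimpeded. It assumed that the aryl group would polarize the alkyne and make C2 the readier carbon. On those two counts C1-C2 should be the shorter and further developed bond, and C4-C7 should trail it.

What does the path itself look like? The path has a single stage. How far apart do the reacting carbons stand at its saddle point? The optimised structure has lengths of 2.09 Å for C1-C2 and 2.31 Å for C4-C7 at the transition state. The forecast of 2.20 Å for C1-C2 was 0.11 Å too long, which counts as a hit. At the other end of the alkyne, the forecast of 2.48 Å for C4-C7 was 0.17 Å too long. For comparison, the product end of the path has a C1-C2 distance of 1.52 Å at the product end of the path and a C4-C7 distance of 1.53 Å.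

Distances alone leave open how much bonding has developed, and for that question the charges are IAO charges and the bond orders are of Wiberg's kind, in the IAO basis, at B3LYP-D3(BJ)/def2-SVP. The calculation finds a bond order of 0.41 for C1-C2 at the transition state and a bond order of 0.28 for C4-C7. C1-C2 has covered 42% of the way to its product bond order, and C4-C7 has covered 29% of the way to its product bond order. On the relative progress of the two forming bonds, the blind forecast that C1-C2 would be further along than C4-C7 at the transition state has the numbers leaning for it: they put C1-C2 ahead, though not by enough on every measure for a firm call. Within the ring, the saddle point has a bond order of 1.41 for C5-C8 at the transition state, a bond order of 1.36 for C1-C5 and a bond order of 1.37 for C8-C4. The alkyne unit of partner B shows a bond order of 2.38 for C2-C7. Where does this place the saddle point along the path? The two forming bonds have made 36% of their change in bond order on average, and this is an early transition state.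

Which partner gives electrons? Partner A has given up 0.03 e of charge at the transition state, and partner B has taken up 0.03 e of charge at the transition state.

The energies come next. What follows is free energy (low modes after Grimme, 1 atm) at ωB97M-V/def2-TZVP on geometries from B3LYP-D3(BJ)/def2-SVP in the gas phase wherever nothing else is named, with each barrier counted from the separated molecules. What does it cost to bring each partner into its saddle-point shape? Here the 20.5 kcal/mol of electronic energy to distort partner A, the 13.6 kcal/mol of electronic energy to distort partner B and the electronic interaction energy of -16.9 kcal/mol between them add up to the barrier of 17.2 kcal/mol in electronic energy above the separated molecules at B3LYP-D3(BJ)/def2-SVP in the gas phase. In free energy, the calculation arrives at a 37.4 kcal/mol barrier in free energy (low modes after Grimme, 1 atm) above the separated molecules at ωB97M-V/def2-TZVP//B3LYP-D3(BJ)/def2-SVP in the gas phase. The blind forecast of 34.0 kcal/mol for the barrier in free energy (low modes after Grimme, 1 atm) above the separated molecules at ωB97M-V/def2-TZVP//B3LYP-D3(BJ)/def2-SVP in the gas phase was 3.4 kcal/mol too low. The step closes with a -20.8 kcal/mol reaction energy in free energy (low modes after Grimme, 1 atm) between the separate, relaxed molecules of the two sides at ωB97M-V/def2-TZVP//B3LYP-D3(BJ)/def2-SVP in the gas phase.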